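Which bonds change in the step drawn next, and how high is its barrier? In `C[C:5](=O)[C:9](O)(O)[C:3](O)=[O:4]>>C[C:5](=O)[O:4][C:3](O)=[C:9](O)O`, C9 bears two hydroxyl groups and stands between two carbonyl carbons, C5 of a ketone and C3 of a carboxylic acid. Steps of two public data sets, computed anew, with the same pattern of forming, breaking and order-changing bonds between the same elements make up its class.

The reactant is an open chain of four carbons and holds no ring: a methyl carbon, then C5, C9 and C3. C5 carries the methyl group and its own carbonyl oxygen, and these make up an acetyl group bonded to C9. C3 carries one hydroxyl group and the doubly bonded oxygen O4. The molecule has five oxygen atoms, and only O4 among them is a reacting atom. The other reacting atoms are all carbons: C5, C9 and C3. In the reactant, C5 and O4 stand three bonds apart, along the chain through C9 and C3. The methyl group, the acetyl oxygen and the three hydroxyl groups stay in place through the step, and no bond to hydrogen is among the bonds that change.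

At the saddle point, C5, C9, C3 and O4 form a ring of four atoms. C5-O4 forms and C9-C5 breaks, so the acetyl group ends on O4 as an ester. C9-C3 rises to a double bond and C3-O4 drops to a single bond. This leaves an alkene in which C9 bears two hydroxyl groups and C3 bears one hydroxyl group and the ester oxygen O4.

Counted from the minimum at the reactant end of the path: electronic energies, gas phase, geometries from B3LYP-D3(BJ)/def2-SVP throughout. This step's barrier reads 55.0 kcal/mol at B3LYP/def2-SVP and 55.1 kcal/mol at B3LYP-D3(BJ)/def2-SVP, a move by +0.1 kcal/mol. In its class, 241 steps computed alike, the same change comes to +0.3 kcal/mol in the median and to between -0.4 kcal/mol and +0.7 kcal/mol in eight of ten: this step lies inside that span. Between B3LYP/def2-SVP and B3LYP-D3(BJ)/def2-SVP the class's median move is small, +0.3 kcal/mol: on a next step of this class computed alike it is the allowance that counts: 0.7 kcal/mol around the barrier at B3LYP/def2-SVP with the median added, as in eight of ten or more of these steps. This step's own sum, 55.3 kcal/mol, misses its barrier at B3LYP-D3(BJ)/def2-SVP by 0.2 kcal/mol: within the allowance; with nothing added the two barriers lie 0.1 kcal/mol apart; this step is one of the 241 steps counted.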